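`CC(=O)N[CH2:2][CH2:8][Se@@:6](C)=[O:9]>>CC(=O)N[CH:2]=[CH2:8].C[Se:6][OH:9]`

`C[Se@@:6](=[O:9])[CH2:8][CH2:2]c1ccc(Br)cc1>>C[Se:6][OH:9].Brc1ccc([CH:2]=[CH2:8])cc1`

One class holds both reactions shown: taken from left to right as drawn, either one is a selenoxide syn elimination.

The acetamido member and the 4-bromophenyl member share one reacting core. On the left-hand side of each stands a single molecule, in which Se6 carries a methyl group, a double bond to O9 and a single bond to the methylene carbon C8; C8 is bonded to C2, and C2 bears H2. On the right-hand side of each stand two separate molecules: an alkene built on C2 and C8, and a selenium compound in which Se6 is singly bonded to O9 and O9 bears the former H2. In both members the right-hand side has the new bond H2-O9, the bonds H2-C2 and C8-Se6 are gone, and C2-C8 rises to a double bond. The one group that is changed stands on C2, an atom whose bonds change, on both sides of the reaction. In the acetamido member the nitrogen of the acetamido group is bonded to C2. In the 4-bromophenyl member a ring carbon is bonded to C2, and the bromine stands further off, at the para position of the ring.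

Neither the kind of energy nor the medium changes: each number is an electronic reaction energy in the gas phase; reaction energies are ranked with their signs, the more negative being the lower, and not ranked at 1.0 kcal/mol or less apart; at neither level is a structure relaxed again: reactants and products stand as optimised at B3LYP-D3(BJ)/def2-SVP; one definition serves both members: right-hand side less left-hand side, taken between the separate, relaxed molecules of the two sides.

For the reaction energy at B3LYP-D3(BJ)/def2-SVP the calculation returns 0.1 kcal/mol for the acetamido member and 1.6 kcal/mol for the 4-bromophenyl member; the difference comes to 1.5 kcal/mol, and the lower value belongs to the acetamido member.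

At B3LYP-D3(BJ)/def2-TZVP, -0.1 kcal/mol is computed as the reaction energy of the acetamido member, 1.4 kcal/mol as that of the 4-bromophenyl member; the difference comes to 1.5 kcal/mol, and the lower value belongs to the acetamido member.

On paper, the 4-bromophenyl member's reaction forwards and the acetamido member's backwards add up to an exchange, whose energy is the 4-bromophenyl member's reaction energy less the acetamido member's.

The shifts from B3LYP-D3(BJ)/def2-SVP to B3LYP-D3(BJ)/def2-TZVP are -0.2 kcal/mol (the acetamido member) and -0.2 kcal/mol (the 4-bromophenyl member); the difference is +1.5 kcal/mol both times: unchanged to the tenth.

The count for this class covers 76 pairs built from 80 reactions: by size, reaction energies shift by 0.5 kcal/mol in the median and differences change by 0.3 kcal/mol; eight in ten differences change by no more than 1.1 kcal/mol; a lower member can be named at B3LYP-D3(BJ)/def2-SVP in 55 pairs: at B3LYP-D3(BJ)/def2-TZVP the same member is lower in 48, the other in none, and the call is too close in 7; this pair is one of the pairs counted for the class.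

In the case of one more pair from this class, the difference at B3LYP-D3(BJ)/def2-SVP serves as the estimate at B3LYP-D3(BJ)/def2-TZVP, to within 1.1 kcal/mol eight times out of ten; of the 55 ranked pairs the ranking survives in 48; one reaction energy alone shifts by 0.5 kcal/mol in the median, more than the 0.3 kcal/mol of a difference but short of double; the 1.1 kcal/mol reflects how the differences scatter, not how accurate either level is.

In this pair the difference is the same to the tenth at both settings, within the rule's 1.1 kcal/mol; the acetamido member stays the lower member, at B3LYP-D3(BJ)/def2-SVP and at B3LYP-D3(BJ)/def2-TZVP.

How often such an estimate holds was counted on some computed cases of the class; for further cases it may hold less often.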